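I start at the reactant end of the path, with the drawn structures and nothing else. The reaction is `C[SiH2:9][CH2:3]/[CH:8]=[CH:5]/c1ccoc1>>C[SiH2:9][C@H:5](c1ccoc1)[CH:8]=[CH2:3]`. The step drawn here, read from left to right, is a 1,3-silyl shift of an allylsilane.

I read the left side atom by atom. Si9 has four neighbours: a methyl carbon, two hydrogens and C3. C3 is a methylene carbon joined to C8. C8 carries a double bond to C5. C5 carries one hydrogen and the furan ring. That ring has five atoms, one of them oxygen, and it stands unchanged on both sides of the arrow.

I read the right side the same way. Si9 keeps its methyl carbon and its two hydrogens, and its fourth neighbour is C5. C5 bears Si9, the furan ring, C8 and its one hydrogen. C8 is double-bonded to C3, and C3 is a methylene end. The chain C3, C8, C5 keeps its sequence. So silicon has moved from one end of that three-carbon chain to the other.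

I write the changes down. Si9-C5 forms. Si9-C3 breaks. C3-C8 rises to a double bond. C8-C5 drops to a single bond. I commit to this reading and go on. Silicon is the atom I watch along the path.

I fix my terms next. Energies are given in electronic energy at B3LYP-D3(BJ)/def2-SVP in the gas phase and a barrier is counted from the minimum at the reactant end of the path, unless something else is named. The charges are IAO charges and the bond orders are of Wiberg's kind, in the IAO basis.

I look at Si9 and its distances to C5 and C3. At 1% of the stretch of the path in which the bonds change, the electronic energy at B3LYP-D3(BJ)/def2-SVP in the gas phase is 24.0 kcal/mol above the minimum at the reactant end of the path, with Si9-C5 at 2.83 Å (bond order 0.03), Si9-C3 at 1.95 Å (0.80).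

Do Si9-C3 and Si9-C5 change together or one after the other? Along the path Si9-C3 changes before Si9-C5.

I take the two bonds one at a time. Si9-C3 has made half of its change by 34% of the stretch of the path in which the bonds change. Si9-C5 has made half of its change by 66% of that stretch.

Where does the transition state lie? Early or late is judged here by the bond orders: on average the two forming and breaking bonds have come 52% of their way at the transition state (early under 40%, late over 60%), which makes it central; the place on the way, in per cent of the stretch, is a second measure. At the transition state, Si9-C3 is further along than Si9-C5.

I go back to Si9, standing between C3 and C5. At 52% of the stretch of the path in which the bonds change, the electronic energy at B3LYP-D3(BJ)/def2-SVP in the gas phase is 50.9 kcal/mol above the minimum at the reactant end of the path, with Si9-C5 at 2.38 Å (bond order 0.23), Si9-C3 at 2.42 Å (0.20). The path goes on beyond the point at 52% of that stretch: the energy there is still 44.0 kcal/mol above the minimum at the product end of the path. The calculation gives a reaction energy of 6.9 kcal/mol in electronic energy between the minima at the two ends of the path at B3LYP-D3(BJ)/def2-SVP in the gas phase.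

How high is the barrier of the step? The climb comes out as a 50.9 kcal/mol barrier in electronic energy above the minimum at the reactant end of the path at B3LYP-D3(BJ)/def2-SVP in the gas phase. Beside it, the calculation finds a 50.0 kcal/mol barrier in electronic energy above the minimum at the reactant end of the path at ωB97M-V/def2-TZVP//B3LYP-D3(BJ)/def2-SVP in the gas phase.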